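Which bonds change in this step, and what does each reacting atom carry before and after it?

Let us read the groups on the reacting atoms straight from the drawing: `COC(=O)[C:1]1=[C:2](C(F)F)[C@@H:5]2[CH:4]=[CH:11][C@H:3]1[CH2:9][CH2:7]2>>COC(=O)[c:1]1[c:2](C(F)F)[cH:5][cH:4][cH:11][cH:3]1.[CH2:9]=[CH2:7]`. The step drawn here, read from left to right, is a retro-Diels-Alder loss of an alkene from a bicyclooctadiene to an arene.

The reactant has two bridgehead carbons, C3 and C5, each bearing one hydrogen, and three two-carbon bridges run between them. One bridge is C1 and C2, joined by a double bond. C1 carries the methyl ester group and is bonded to C3; C2 carries the difluoromethyl group and is bonded to C5. Another bridge is C4 and C11, also joined by a double bond, with one hydrogen on each; C4 is bonded to C5, and C11 is bonded to C3. The remaining bridge is C7 and C9, two methylene carbons joined by a single bond; C7 is bonded to C5, and C9 is bonded to C3. Any two bridges make a six-membered ring with the bridgeheads, so the skeleton holds three such rings.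

Two bonds break, C5-C7 and C3-C9, and no bond forms between atoms that were unconnected. C9-C7 rises to a double bond, and that pair of carbons is now ethylene, `C=C`. C5-C2, C5-C4, C1-C3 and C3-C11 gain double-bond character, while C2-C1 and C11-C4 give up part of theirs. What is new in `COC(=O)c1ccccc1C(F)F` is the benzene ring, with the ester and the difluoromethyl group on neighbouring carbons and one hydrogen on each of the other four.

B3LYP-D3(BJ)/def2-SVP, gas phase, for energies, geometries and harmonic frequencies alike; in this class one molecule passes through the saddle point, and both barriers count from the reactant at its lowest located minimum. Added here is the change in zero-point energy, the energy that a molecule's vibrations keep even at absolute zero. A correction of -2.8 kcal/mol leads from 29.7 kcal/mol in electronic energy to 26.9 kcal/mol with zero-point energy. 113 reactions counted for the class: a median correction of -2.7 kcal/mol, four in five between -3.0 kcal/mol and -2.5 kcal/mol. Among these reactions a correction of -2.7 kcal/mol brought the electronic barrier to the one with zero-point energy, within a margin of 0.3 kcal/mol, in at least four cases in five. Here: 27.0 kcal/mol with the median correction, 26.9 kcal/mol by the calculation: 0.1 kcal/mol apart, inside the margin.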